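In `C1CC[C:1](=[CH2:3])[C:2](=[CH2:5])C1` the reacting ends C3 and C5 are methylene groups that bear hydrogens alone, and each is attached to an inner carbon, C1 or C2, of a six-membered ring. The other four ring atoms are methylene groups as well, and they join C1 to C2 a second way. C3 and C5 are alike as drawn, and the ring carries no other group. In `N#C[CH:6]=[CH2:7]` the two reacting carbons differ: C6 bears the cyano group and one hydrogen, whereas C7 is a bare methylene end. The reaction as drawn is `C1CC[C:1](=[CH2:3])[C:2](=[CH2:5])C1.N#C[CH:6]=[CH2:7]>>N#C[C@@H:6]1[CH2:3][C:1]2=[C:2](CCCC2)[CH2:5][CH2:7]1`. Two bonds form, C3-C6 and C5-C7, and a new six-membered ring closes through C1, C2, C3, C5, C6 and C7. In the drawing, C2-C1 rises to a double bond, while C5-C2, C1-C3 and C7-C6 each drop to a single bond. The product has two six-membered rings that share C1 and C2, and the cyano group stays on C6, now a stereocentre. Both paths make exactly these bonds and go by different names. The exo path leads to `N#C[C@H:6]1[CH2:7][CH2:5][C:2]2=[C:1](CCCC2)[CH2:3]1` and the endo path to `N#C[C@@H:6]1[CH2:7][CH2:5][C:2]2=[C:1](CCCC2)[CH2:3]1`, two structures that are mirror images; the hand drawn is arbitrary, as each path gives both enantiomers. At the transition state of either path the reacting atoms form a ring of six atoms, called exo on the one path and endo on the other. The forecaster reasoned that the unsubstituted ends C3 and C5 would set neither path apart. A linear, slender cyano group should interact only weakly with the inner carbons C1 and C2. The forecaster judged that the two barriers would come out effectively the same, with a small residual gap between them. Energies are given in electronic energy at M06-2X/def2-TZVP//B3LYP-D3(BJ)/def2-SVP in the gas phase and a barrier is counted from the separated molecules, unless something else is named. The blind forecast that the two barriers would come out about the same does not hold: the barrier in electronic energy above the separated molecules at M06-2X/def2-TZVP//B3LYP-D3(BJ)/def2-SVP in the gas phase on the endo path, 15.8 kcal/mol, is lower than that on the exo path, 17.0 kcal/mol. For the size of the gap, the blind forecast of 0.5 kcal/mol for the gap between the two barriers in electronic energy above the separated molecules at M06-2X/def2-TZVP//B3LYP-D3(BJ)/def2-SVP in the gas phase came out 0.7 kcal/mol too small. Set side by side in the calculation, the barrier in electronic energy above the separated molecules at M06-2X/def2-TZVP//B3LYP-D3(BJ)/def2-SVP in the gas phase of the exo path lies 1.2 kcal/mol above that of the endo path, and the endo path is favoured over the exo path, of the paths computed. How far have the reacting atoms travelled at the two saddle points? The bond orders are of Wiberg's kind, in the IAO basis and the charges are IAO charges, at B3LYP-D3(BJ)/def2-SVP. On the position along the path, the transition state is early in both paths. Compared atom by atom and bond by bond at the saddle points, the two paths are about the same in the mean share of their change in bond order that the two forming bonds have made, the charge on C5, the charge on C3, the charge on C7, the charge on C6 and the synchronicity, all at the transition state. The products come next. Between the two ends of each path, the reaction energy in electronic energy between the separate, relaxed molecules of the two sides at M06-2X/def2-TZVP//B3LYP-D3(BJ)/def2-SVP in the gas phase on the endo path, -49.3 kcal/mol, and that on the exo path, -49.4 kcal/mol, are about the same. The small gap between these values can only come from the conformers computed. One more comparison returns to the transition states: the barrier in electronic energy above the separated molecules at B3LYP-D3(BJ)/def2-SVP in the gas phase on the exo path, 10.8 kcal/mol, is higher than that on the endo path, 9.0 kcal/mol.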